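`O=[c:5]1[o:3][c:4](-c2ccc(C(F)F)o2)[n:8][s:6]1`

C4-O3 and S6-C5 are the two bonds to break in `O=[c:5]1[o:3][c:4](-c2ccc(C(F)F)o2)[n:8][s:6]1>>O=[C:5]=[O:3].FC(F)c1ccc([C:4]#[N+:8][S-:6])o1`.

The step drawn here, read from left to right, is a loss of carbon dioxide from a 1,3,4-oxathiazol-2-one to a nitrile sulfide.

Note for later: the product side has no bond between atoms that were apart in the reactant. The reactant is a single molecule built on a five-membered ring. Read round it, C5 is bonded to O3, O3 to C4, C4 to N8, N8 to S6, and S6 back to C5. C5 is the carbonyl carbon, with an oxygen outside the ring as its third partner. C4 carries the substituent, a furan ring bonded through a carbon next to the furan oxygen; the other carbon next to that oxygen bears a difluoromethyl group. The product side has two molecules. One is carbon dioxide, made of C5, O3 and the carbonyl oxygen, and C5-O3 rises to a double bond there. The other is the nitrile sulfide: the furan ring on C4, a triple bond drawn between C4 and N8, and S6 at the end of the chain, bonded to N8 alone. That molecule is drawn with formal charges, plus on N8 and minus on S6.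

The energies are electronic, in the gas phase; by reaction energy is meant the difference between the separate, relaxed molecules of the two sides; only the level of the energy changes: the geometries are those of B3LYP-D3(BJ)/def2-SVP.

From B3LYP-D3(BJ)/def2-SVP to B3LYP-D3(BJ)/def2-TZVP this step's reaction energy goes from 13.3 kcal/mol to 11.1 kcal/mol: the reaction energy shifts by -2.2 kcal/mol.

Among the 261 steps counted for this class, the shift has its median at -2.9 kcal/mol; -3.2 kcal/mol to -2.2 kcal/mol holds eight of ten; among those counted, this step lies at the upper end of that span.

Given a further step of the class, the class's rule gives its reaction energy at B3LYP-D3(BJ)/def2-TZVP as the one at B3LYP-D3(BJ)/def2-SVP less 2.9 kcal/mol, give or take 0.7 kcal/mol (how far the span above reaches from its median); the margin is on the shift between the two levels alone, not on how accurate either level is.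

For this step the rule yields 13.3 kcal/mol less 2.9 kcal/mol, that is 10.4 kcal/mol, where B3LYP-D3(BJ)/def2-TZVP gives 11.1 kcal/mol; the difference, 0.7 kcal/mol, is inside the margin. On the same geometries the more reliable ωB97M-V/def2-TZVP gives this step a reaction energy of +22.2 kcal/mol.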